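Groups on the reacting atoms, read from `CS[C:9](=[S:3])[O:5][c:8]1cccc(-c2ccccc2)c1>>CS[C:9]([S:3][c:8]1cccc(-c2ccccc2)c1)=[O:5]`: C9 carries S3 through a double bond, O5 through a single bond, and also a methylthio group. As drawn, from left to right, this step is a 1,3 shift of an aryl group from oxygen to sulfur in O-aryl thiono compounds. The reactant holds two sulfur atoms, and they are different in kind: S3 is terminal and bonded to C9 alone, whereas the methylthio sulfur bridges C9 and a methyl carbon. O5 bridges C9 and C8. C8 is a carbon of a benzene ring and bears no hydrogen, while both of its ring neighbours bear one. The ring carbon next but one to C8 bears a phenyl group, which places that phenyl meta to the oxygen. No atom of the reactant carries a formal charge, and the product is an isomer of the reactant. Four atoms carry the change: C8, O5, C9 and S3. C8-O5 breaks and C8-S3 forms, which hands the aryl group from one end of the oxygen-carbon-sulfur unit to the other. O5-C9 rises to a double bond and C9-S3 drops to a single bond. In the product S3 is the bridging atom between C8 and C9, and O5 is a terminal carbonyl oxygen on C9.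
Both barriers are electronic energies in the gas phase, counted from the reactant at its lowest located minimum, on geometries from B3LYP-D3(BJ)/def2-SVP. At B3LYP/def2-SVP this step's barrier is 40.6 kcal/mol, at B3LYP-D3(BJ)/def2-SVP 40.3 kcal/mol: a move by -0.3 kcal/mol. In its class the 253 steps computed alike have a median move of -0.2 kcal/mol; eight of ten of those steps lie between -0.5 kcal/mol and +0.3 kcal/mol: this step lies inside that span. At -0.2 kcal/mol the class's median move adds little, so the allowance matters most; take the barrier at B3LYP/def2-SVP of a next step computed alike and add the median of its class; the barrier at B3LYP-D3(BJ)/def2-SVP should lie within 0.5 kcal/mol of that: it held in eight of ten or more of these steps. Left as it stands, this step's 40.6 kcal/mol at B3LYP/def2-SVP lies 0.3 kcal/mol from its barrier at B3LYP-D3(BJ)/def2-SVP; the sum with the median, 40.4 kcal/mol, is 0.1 kcal/mol off, within the allowance. This step belongs to the 253 steps counted.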